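`CO[Si:5]C.Fc1ccc([SiH3:1])cc1`

Two bonds have to be made and one has to be broken: Si5-Si1 forms, Si5-H1 forms, and Si1-H1 breaks. The reaction as drawn is `CO[Si:5]C.Fc1ccc([SiH3:1])cc1>>CO[Si@H:5](C)[SiH2:1]c1ccc(F)cc1`. As drawn, from left to right, this step is an insertion of a silylene into the Si-H bond of a hydrosilane.

On the left, Si5 is bonded to two groups only, a methoxy group through its oxygen and a methyl group. The other reactant carries Si1, which is bonded to a benzene ring with a fluorine atom para to the silicon and to three hydrogen atoms, H1 among them. On the right, Si5 is bonded to four atoms: the methoxy oxygen, the methyl carbon, Si1 and the former H1. Si1 keeps the ring and its two other hydrogen atoms, and Si5 takes the place of H1 on it. The ring and its fluorine atom stay outside the list of changing bonds, as do the methoxy and methyl groups. All three changes involve only the two silicon atoms and H1. As drawn, Si5 in the product bears four different groups and is a stereocentre.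

Two conventions apply to the numbers along the way. Throughout, the level is B3LYP-D3(BJ)/def2-SVP in the gas phase, the energies are given in electronic energy and a barrier is counted from the complex of the two partners, unless something else is named. Here the bond orders are of Wiberg's kind, in the IAO basis. The path runs in one stage. The atoms to watch are Si5, Si1 and H1, through the distances Si5-Si1, Si5-H1 and Si1-H1. At 25% of the stretch of the path in which the bonds change, the electronic energy at B3LYP-D3(BJ)/def2-SVP in the gas phase is 9.0 kcal/mol above the complex of the two partners, with Si5-Si1 at 2.89 Å (bond order 0.19), Si5-H1 at 2.03 Å (0.18), Si1-H1 at 1.50 Å (0.78).

Where does the transition state lie on this stretch? The transition state lies at 67% of the stretch of the path in which the bonds change. How high does it stand? The calculation arrives at a barrier that comes to 15.8 kcal/mol in electronic energy above the complex of the two partners at B3LYP-D3(BJ)/def2-SVP in the gas phase. Beside it stands a barrier that comes to 12.8 kcal/mol in electronic energy above the complex of the two partners at ωB97M-V/def2-TZVP//B3LYP-D3(BJ)/def2-SVP in the gas phase. How far have the three changing bonds come at the transition state? Early or late is judged here by the bond orders: on average the three forming and breaking bonds have come 56% of their way at the transition state (early under 40%, late over 60%), which makes it central; the place on the way, in per cent of the stretch, is a second measure.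

How do Si5-Si1, Si5-H1 and Si1-H1 stand beyond the transition state? At 98% of the stretch of the path in which the bonds change, the electronic energy at B3LYP-D3(BJ)/def2-SVP in the gas phase is 1.9 kcal/mol above the complex of the two partners, with Si5-Si1 at 2.33 Å (bond order 0.93), Si5-H1 at 1.57 Å (0.78), Si1-H1 at 2.23 Å (0.07). At 98% of that stretch the path is not yet at its end: the energy there lies 35.1 kcal/mol above the minimum at the product end of the path. The step has a reaction energy that comes to -33.2 kcal/mol in electronic energy between the minima at the two ends of the path at B3LYP-D3(BJ)/def2-SVP in the gas phase.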